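Look at what hangs on the reacting atoms in `CC[CH:3]=[N+:1]=[N-:4].COC(=O)C[C:9]#[CH:7]>>CC[C@@H:3]1[N:1]=[N:4][CH:7]=[C:9]1CC(=O)OC`: C3, the diazo carbon, carries an ethyl group and one hydrogen, while the alkyne has a hydrogen on its end carbon C7 and, on its inner carbon C9, a methylene bearing a methyl ester. As drawn, from left to right, this step is a 1,3-dipolar cycloaddition of a diazo compound to an alkyne.

On the left stand two molecules. One is diazopropane, with its carbon C3 bonded to N1 and a terminal nitrogen N4; the drawing puts a positive charge on N1 and a negative charge on N4. The other is a terminal alkyne that is also a methyl ester. On the right stands one neutral molecule with a five-membered ring: C3 is bonded to N1, N1 to N4, N4 to C7, C7 to C9, and C9 back to C3. Two bonds are new: C3-C9 forms and N4-C7 forms. C3-N1, double in the diazo compound, drops to a single bond. C9-C7, triple in the alkyne, is a double bond in the ring. C3 is now a ring carbon with four different neighbours, namely hydrogen, the ethyl group, N1 and C9, and the drawing gives it one configuration.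

One set of geometries, optimised at B3LYP-D3(BJ)/def2-SVP, serves both levels; the comparison is of electronic energies in the gas phase; a reaction energy is the difference between the separate, relaxed molecules of the two sides. From B3LYP-D3(BJ)/def2-SVP to B3LYP-D3(BJ)/def2-TZVP this step's reaction energy goes from -59.9 kcal/mol to -53.8 kcal/mol: the reaction energy shifts by +6.1 kcal/mol. Over 479 counted steps of this class, the shift has a median of +5.4 kcal/mol, eight of ten from +4.5 kcal/mol to +7.5 kcal/mol; among those counted, this step lies inside that span. For a further step in this class, add 5.4 kcal/mol to its reaction energy at B3LYP-D3(BJ)/def2-SVP to estimate the one at B3LYP-D3(BJ)/def2-TZVP, give or take 2.1 kcal/mol, that span's farthest reach from its median; what the margin covers is the shift's spread among the counted steps, not the error of either level. Applied to this step, the rule turns -59.9 kcal/mol into -54.5 kcal/mol (plus 5.4 kcal/mol); the calculation at B3LYP-D3(BJ)/def2-TZVP has -53.8 kcal/mol; 0.7 kcal/mol apart, inside the margin.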